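The starting molecule is an alkene carrying an amino group and a methyl group on one carbon, and a methylamino group and a cyanomethyl group on the other. In the product the cyano group sits on the carbon that holds the amino and methyl groups, and a terminal methylene group is left. The labelled reaction is `CN/[C:5](=[C:1](/C)N)[CH2:9][C:6]#N>>CN[C:5]([C:1](C)(N)[C:6]#N)=[CH2:9]`. C1-C6 forms and C9-C6 breaks.

Reactant end of the path, transition state, product end: in that order, the labelled atoms' IAO charges, at B3LYP-D3(BJ)/def2-SVP, in e: C6 0.13, 0.07, 0.10; C9 -0.28, -0.36, -0.42; C5 0.07, 0.24, 0.11; C1 0.03, 0.05, 0.11.

C5 is the alkene carbon that bears the methylamino group, flanked by C1 on one side and the methylene carbon C9 on the other. For this atom the calculation finds that C5 is more positive at the transition state than at either end of the path: by 0.17 e than at the reactant end, by 0.13 e than at the product end.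

Once more in the order reactant end of the path, transition state, product end, the bonds that change have these Wiberg orders (IAO basis, at B3LYP-D3(BJ)/def2-SVP): C1-C6 0.02, 0.72, 1.00; C9-C6 1.04, 0.75, 0.00; C5-C9 0.99, 1.04, 1.77; C1-C5 1.68, 0.98, 0.94.

C6 is the carbon of the cyano group, attached to C9 in the starting molecule and to C1 in the product, and these atoms with C5 make up the ring of four atoms at the transition state. On the way of the cyano carbon across that ring, at the transition state C1-C6, which forms, has gone through 71% of its change in bond order, the most among the bonds that form or break, and C9-C6, which breaks, through 28%, the least.

A synchronicity of 1 would mean that the bonds that form or break (C1-C6 and C9-C6) have all gone through the same share of their change in bond order at the transition state; it is 0.56, and the bonds that only change their order are not counted in it.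

The transition state has a single imaginary frequency of 878i cm-1; the stretching of the two forming and breaking bonds in that mode is shared about evenly: C9-C6 52%, C1-C6 48%.

Added up over the changing bonds that end at one atom, the Wiberg orders at the reactant end of the path, at the transition state and at the product end come to: C5 (C5-C9 and C1-C5): 2.67, 2.02, 2.71, lowest at the transition state.

Where a labelled carbon or hydrogen atom with two or more changing bonds is more positive at the transition state than at either end of the path, the sum of these bonds' orders is lowest at the transition state, by 0.10 or more against both ends, in 84 of every 100 such atoms in the steps computed for this set as this one was, neither lowest nor highest by that much in 15, and highest in 1; C5 belongs to the 84 with the lowest sum at the transition state.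

For the passage of the cyano group from the methylene carbon to the amino-bearing carbon, the computed path has a 68.0 kcal/mol barrier in electronic energy above the minimum at the reactant end of the path at ωB97M-V/def2-TZVP//B3LYP-D3(BJ)/def2-SVP in the gas phase.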